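The step in question is `O=S(=O)(c1ccccc1)[CH:4]=[N+:6]=[N-:7].CO[C:8]#[CH:3]>>CO[C:8]1=[CH:3][N:7]=[N:6][C@H:4]1S(=O)(=O)c1ccccc1`: how high is its barrier, how long are the two forming bonds at the transition state, and where on the path does that transition state stand?

The forecaster reasoned that the two substituents would set the electronic roles of the two molecules. The step drawn here, read from left to right, is a 1,3-dipolar cycloaddition of a diazo compound to an alkyne. Partner A is `[N-:7]=[N+:6]=[CH:4]S(=O)(=O)c1ccccc1`, which bears C4, N6 and N7, and partner B is `[CH:3]#[C:8]OC`, which bears C3 and C8. C4 carries the phenylsulfonyl group and a hydrogen, C8 carries the methoxy group, and N7 is the end nitrogen of the diazo group. As drawn, C4-C8 and N7-C3 form and a five-membered ring closes, with N6 and N7 side by side in it.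

The forecaster reasoned that the methoxy group would make C8 the electrophilic end of the triple bond. It expected C4 to stay the nucleophilic end of the diazo group despite the pull of the sulfonyl group. The forecaster concluded that C4-C8 should run ahead at the transition state and that N7-C3 should lag. The carbon-carbon distance should therefore be clearly shorter than the nitrogen-carbon distance. The forecaster judged the step only moderately exothermic because the sulfonyl group would end up out of conjugation on a saturated ring carbon. The transition state should therefore sit near the middle of the path. The forecaster argued that pairing a donor alkyne with an acceptor dipole would keep the barrier in check. It expected the linearity of the alkyne to add some cost.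

Now to the calculation. It locates a transition state with a single imaginary frequency of 458i cm-1, and the path runs in one stage. The optimised structure has a C4-C8 distance of 2.20 Å at the transition state. The forecast of 2.20 Å for C4-C8 came out exactly right, which counts as a hit. Across the other side of the ring, the same structure has an N7-C3 distance of 2.38 Å. The forecast of 2.50 Å for N7-C3 came out 0.12 Å too long, which counts as a hit. Turning to the motion across the saddle point, of the stretching of the two forming bonds in the imaginary mode, C4-C8 makes up 61%. The ring at the end of the path has a C4-C8 distance of 1.49 Å at the product end of the path and an N7-C3 distance of 1.41 Å.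

Next comes the position of the transition state on the path. Bond orders are Wiberg bond orders in the IAO basis and charges are IAO charges, at B3LYP-D3(BJ)/def2-SVP. The forming bonds appear in the transition structure as C4-C8 with a bond order of 0.30 at the transition state and N7-C3 with a bond order of 0.24. Inside the two partners the structure has C4-N6 with a bond order of 1.28, C8-C3 with a bond order of 2.47 and N7-N6 with a bond order of 2.32. C4-C8 has covered 29% of the way to its product bond order, and N7-C3 has covered 21% of the way to its product bond order. The two forming bonds have made 25% of their change in bond order on average. As to the place of the transition state on the path, the blind forecast that the transition state would be central does not hold: the transition state is early.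

The frontier orbitals of the separate partners come next. Partner A has the HOMO of partner A at -7.0 eV at B3LYP-D3(BJ)/def2-SVP and the LUMO of partner A at -2.5 eV at B3LYP-D3(BJ)/def2-SVP. Partner B has the HOMO of partner B at -6.6 eV at B3LYP-D3(BJ)/def2-SVP and the LUMO of partner B at 1.3 eV at B3LYP-D3(BJ)/def2-SVP. Pairing these orbitals across the two partners, the gap from the HOMO of partner A to the LUMO of partner B at B3LYP-D3(BJ)/def2-SVP, 8.3 eV, is larger than the gap from the HOMO of partner B to the LUMO of partner A at B3LYP-D3(BJ)/def2-SVP, 4.2 eV. Partner A has given up 0.09 e of charge at the transition state, and partner B has taken up 0.09 e of charge at the transition state.

That leaves the energy. What follows is enthalpy at ωB97M-V/def2-TZVP on geometries from B3LYP-D3(BJ)/def2-SVP in the gas phase wherever nothing else is named, with each barrier counted from the complex of the two partners. The climb to the saddle point can be split into the reshaping of each partner and the attraction between them. The electronic distortion energy of partner B at B3LYP-D3(BJ)/def2-SVP in the gas phase, 9.9 kcal/mol, is smaller than that of partner A, 18.0 kcal/mol. The 18.0 kcal/mol of electronic energy to distort partner A, the 9.9 kcal/mol of electronic energy to distort partner B and the electronic interaction energy of -16.9 kcal/mol between them add up to the barrier of 11.0 kcal/mol in electronic energy above the separated molecules at B3LYP-D3(BJ)/def2-SVP in the gas phase. The ring product stands at the end of the path with a reaction energy in enthalpy between the minima at the two ends of the path at ωB97M-V/def2-TZVP//B3LYP-D3(BJ)/def2-SVP in the gas phase that comes to -55.7 kcal/mol. For the height of the step itself, the calculation gives a 21.4 kcal/mol barrier in enthalpy above the complex of the two partners at ωB97M-V/def2-TZVP//B3LYP-D3(BJ)/def2-SVP in the gas phase. The blind forecast of 17.0 kcal/mol for the barrier in enthalpy above the complex of the two partners at ωB97M-V/def2-TZVP//B3LYP-D3(BJ)/def2-SVP in the gas phase came out 4.4 kcal/mol too low.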